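`C/[CH:8]=[CH:7]\[CH:2]=[O:5].C/[CH:6]=[CH:9]\c1ccco1`

A methyl group sits on C8 at one end of the first molecule's chain, which runs through C7 and C2 to the aldehyde oxygen O5; in the second molecule a methyl group sits on C6 and a furyl group on its neighbour C9: `C/[CH:8]=[CH:7]\[CH:2]=[O:5].C/[CH:6]=[CH:9]\c1ccco1>>C[C@H:8]1[CH:7]=[CH:2][O:5][C@@H:6](C)[C@H:9]1c1ccco1`. Two bonds form, C8-C9 and O5-C6. The reacting atoms make a ring of six atoms at the transition state, which is exo. C7-C2 rises to a double bond. C8-C7 drops to a single bond, C2-O5 drops to a single bond and C9-C6 drops to a single bond. As drawn, from left to right, this step is a hetero-Diels-Alder reaction of a heterodiene with an alkene.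

The forecaster reasoned that O5 would be the nucleophilic end of the heterodiene and C8 the electrophilic end. It reasoned that the furyl group would donate into the double bond and make C6 the more nucleophilic carbon. C9 would then be the carbon best able to carry positive character. The forecaster judged the drawn pairing of C6 with O5 and C9 with C8 to be the electronically less matched one. It expected only weak stabilisation by charge transfer and a barrier clearly above that of a simple enal with an enol ether. The forecaster reasoned that two sigma bonds would replace two pi bonds and that the furan ring would stay untouched. It expected ring closure and three adjacent ring substituents to erode part of that gain. The reaction should therefore be moderately downhill.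

Unless something else is named, barriers are counted from the separated molecules and given in electronic energy, in the gas phase, at ωB97M-V/def2-TZVP//B3LYP-D3(BJ)/def2-SVP. The calculation arrives at a 27.8 kcal/mol barrier at ωB97M-V/def2-TZVP//B3LYP-D3(BJ)/def2-SVP in the gas phase, in electronic energy, above the separated molecules. For the height of this saddle point, the blind forecast of 30.0 kcal/mol for the barrier in electronic energy above the separated molecules at ωB97M-V/def2-TZVP//B3LYP-D3(BJ)/def2-SVP in the gas phase proved 2.2 kcal/mol too high. With zero-point energy the figure is a 29.7 kcal/mol barrier at ωB97M-V/def2-TZVP//B3LYP-D3(BJ)/def2-SVP in the gas phase, in electronic energy with zero-point energy, above the separated molecules. Enthalpy stands at a 28.7 kcal/mol barrier at ωB97M-V/def2-TZVP//B3LYP-D3(BJ)/def2-SVP in the gas phase, in enthalpy, above the separated molecules. Harmonic free energy comes out as a 44.0 kcal/mol barrier at ωB97M-V/def2-TZVP//B3LYP-D3(BJ)/def2-SVP in the gas phase, in free energy (harmonic, 1 atm), above the separated molecules. Low modes after Grimme give a 44.3 kcal/mol barrier at ωB97M-V/def2-TZVP//B3LYP-D3(BJ)/def2-SVP in the gas phase, in free energy (low modes after Grimme, 1 atm), above the separated molecules.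

The standard state of a free energy for dissolved species is a fixed reference concentration in place of a fixed gas pressure. Harmonic modes at that standard state give a 42.1 kcal/mol barrier at ωB97M-V/def2-TZVP//B3LYP-D3(BJ)/def2-SVP in the gas phase, in free energy (harmonic, 1 M), above the separated molecules. Low modes after Grimme there give a 42.4 kcal/mol barrier at ωB97M-V/def2-TZVP//B3LYP-D3(BJ)/def2-SVP in the gas phase, in free energy (low modes after Grimme, 1 M), above the separated molecules.

The path ends with a -22.3 kcal/mol reaction energy at ωB97M-V/def2-TZVP//B3LYP-D3(BJ)/def2-SVP in the gas phase, in electronic energy, between the minima at the two ends of the path. The same minima also carry a -16.4 kcal/mol reaction energy at B3LYP-D3(BJ)/def2-SVP in the gas phase, in electronic energy, between the minima at the two ends of the path. The separated molecules give a -31.9 kcal/mol reaction energy at ωB97M-V/def2-TZVP//B3LYP-D3(BJ)/def2-SVP in the gas phase, in electronic energy, between the separate, relaxed molecules of the two sides. The blind forecast of -22.0 kcal/mol for the reaction energy in electronic energy between the separate, relaxed molecules of the two sides at ωB97M-V/def2-TZVP//B3LYP-D3(BJ)/def2-SVP in the gas phase proved 9.9 kcal/mol too high.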